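As drawn in `COC(=O)[C:7]1=[C:2](C(OC)OC)[C@@H:1]2O[C@H:6]1[CH:4]=[CH:3]2>>COC(=O)[c:7]1[c:2](C(OC)OC)[cH:1]o[cH:6]1.[CH:3]#[CH:4]`, a methyl ester group sits on C7 and a dimethoxymethyl group on C2. The step drawn here, read from left to right, is a retro-Diels-Alder loss of an alkyne from a 7-oxanorbornadiene to a furan. The reactant is a bicycle with C1 and C6 as its bridgeheads. Each bridgehead carries one hydrogen and is bonded to the bridging oxygen. Three bridges join C1 and C6: that oxygen, the substituted unit C2 and C7, and the unsubstituted unit C3 and C4. A double bond joins C2 and C7, and another joins C3 and C4, each of which carries one hydrogen. C1 is bonded to C2 and C3, while C6 is bonded to C7 and C4. The carbonyl carbon of the ester is attached directly to C7. The acetal carbon, which bears two methoxy groups and one hydrogen, is attached directly to C2.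

Two bonds break, C1-C3 and C6-C4: these are the single bonds that tie the unsubstituted bridge to the bridgeheads. The step joins no pair of atoms that were unbonded in the reactant. C1-C2 rises to a double bond, C7-C6 rises to a double bond, and C2-C7 drops to a single bond. C4-C3 rises to a triple bond. New in `COC(=O)[c:7]1[cH:6]o[cH:1][c:2]1C(OC)OC` is the five-membered furan ring, closed through the oxygen, with the ester and the dimethoxymethyl group on its adjacent carbons C7 and C2. The second product, `[CH:3]#[CH:4]`, is the parent alkyne, with one hydrogen on each of C3 and C4.

Counted from the reactant at its lowest located minimum: electronic energies, gas phase, geometries from B3LYP-D3(BJ)/def2-SVP throughout. At B3LYP-D3(BJ)/def2-SVP this step's barrier is 38.3 kcal/mol, at B3LYP-D3(BJ)/def2-TZVP 36.6 kcal/mol: a move by -1.7 kcal/mol. Its class, 153 steps computed alike, has a median of -1.6 kcal/mol for that change, with eight of ten from -2.4 kcal/mol to -1.2 kcal/mol: this step lies inside that span. A next step of this class computed alike: its barrier at B3LYP-D3(BJ)/def2-SVP plus the class's median, give or take 0.8 kcal/mol, is what to expect at B3LYP-D3(BJ)/def2-TZVP: it held in eight of ten or more of these steps. Tried on this step: 36.7 kcal/mol expected, 36.6 kcal/mol found at B3LYP-D3(BJ)/def2-TZVP: off by 0.1 kcal/mol, inside the allowance.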